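`Cl[C:5]([CH:4]=[CH2:8])=[CH2:3].Fc1c(F)c(F)c(C[CH:2]=[O:9])c(F)c1F`

The ring in which the bonds change has six atoms, C3, C5, C4, C8, O9 and C2, and the reaction as drawn shows where each of them starts: `Cl[C:5]([CH:4]=[CH2:8])=[CH2:3].Fc1c(F)c(F)c(C[CH:2]=[O:9])c(F)c1F>>Fc1c(F)c(F)c(C[C@@H:2]2[CH2:3][C:5](Cl)=[CH:4][CH2:8][O:9]2)c(F)c1F`. The step drawn here, read from left to right, is a hetero-Diels-Alder reaction of a diene with a heterodienophile. In the first molecule, C3 and C5 share one double bond and C4 and C8 another, with C5 carrying the chlorine; in the second molecule, C2 and O9 share a third. Two bonds form, C3-C2 and C8-O9. C3-C5, C4-C8 and C2-O9 each drop to a single bond, and C5-C4 rises to a double bond. The drawn product ring holds five carbons and one oxygen, with the chlorine on C5 and the pentafluorophenyl ring joined through its methylene link to C2.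

How high is the saddle point on the way from the two molecules to this ring? From which point on the path is that height counted? And what becomes of the number when the same geometries go to other levels of theory?

A convention comes with the first number: unless the sentence names something else, read every energy as electronic energy at ωB97M-V/def2-TZVP on geometries from B3LYP-D3(BJ)/def2-SVP in the gas phase and every barrier as measured from the separated molecules. Counted in that way, the climb comes out as a 24.9 kcal/mol barrier above the separated molecules, in electronic energy at ωB97M-V/def2-TZVP//B3LYP-D3(BJ)/def2-SVP in the gas phase.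

The count can also begin at the complex that the two molecules form, the minimum at the reactant end of the path. From that complex, the same saddle point stands at a 28.8 kcal/mol barrier above the complex of the two partners, in electronic energy at ωB97M-V/def2-TZVP//B3LYP-D3(BJ)/def2-SVP in the gas phase. The two zeros can also be compared directly. Counted from the complex of the two partners the barrier in electronic energy at B3LYP-D3(BJ)/def2-SVP in the gas phase is 6.9 kcal/mol higher than counted from the separated molecules. One caution: in a basis of this size each partner borrows the other's basis functions once the two are close, which lowers the complex and the transition state by a few kcal/mol against the separated molecules (basis-set superposition).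

The level of theory is the next thing to vary. Across the levels on hand, with the saddle point and the minima on both sides kept as optimised at B3LYP-D3(BJ)/def2-SVP, the barrier in electronic energy above the separated molecules in the gas phase comes to 19.2 kcal/mol at B3LYP-D3(BJ)/def2-SVP, 22.6 kcal/mol at B3LYP-D3(BJ)/def2-TZVP, 23.5 kcal/mol at M06-2X/6-311+G(d,p), 21.3 kcal/mol at M06-2X/6-31G(d) and 24.9 kcal/mol at ωB97M-V/def2-TZVP. Held against the level of the geometries, from B3LYP-D3(BJ)/def2-SVP to B3LYP-D3(BJ)/def2-TZVP//B3LYP-D3(BJ)/def2-SVP the barrier, counted from the separated molecules, rises by 3.4 kcal/mol; both barriers are in electronic energy in the gas phase. In the same comparison, from B3LYP-D3(BJ)/def2-SVP to M06-2X/6-311+G(d,p)//B3LYP-D3(BJ)/def2-SVP the barrier, counted from the separated molecules, rises by 4.3 kcal/mol; both barriers are in electronic energy in the gas phase. Likewise, from B3LYP-D3(BJ)/def2-SVP to M06-2X/6-31G(d)//B3LYP-D3(BJ)/def2-SVP the barrier, counted from the separated molecules, rises by 2.1 kcal/mol; both barriers are in electronic energy in the gas phase.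

The step leads to the ring of `Fc1c(F)c(F)c(C[C@@H]2CC(Cl)=CCO2)c(F)c1F`. The step shows a -22.4 kcal/mol reaction energy between the minima at the two ends of the path, in electronic energy at B3LYP-D3(BJ)/def2-SVP in the gas phase. The path ends with a -25.9 kcal/mol reaction energy between the minima at the two ends of the path, in electronic energy at ωB97M-V/def2-TZVP//B3LYP-D3(BJ)/def2-SVP in the gas phase.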